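For the step `[H]/[N:4]=[C:9]1/CO[C@H:1](C)[O:8]1>>C[C@H:1]1OC[C:9](=[O:8])[NH:4]1`, with C1-N4 to be made and C1-O8 to be broken, what barrier does it carry in two kinds of calculation on one set of geometries, where does that barrier stand among its class, and what is to be allowed for on a next step of the class? A class here gathers steps in which the same bonds change; in this step a carbon-nitrogen bond forms, a carbon-oxygen bond breaks, a carbon-oxygen single bond becomes a double bond and a carbon-nitrogen double bond becomes a single bond; its fellow members are steps that start from one molecule, from two public data sets, recomputed here. Of a structure only the changing bonds, and which of them have an atom in common, decide on membership; 9 non-hydrogen atoms is the largest member's size. The reactant is a five-membered ring of C1, O8, C9, a methylene carbon and a further oxygen. C1 stands between the two ring oxygens and bears a methyl group and a hydrogen, and it is a stereocentre. C9 stands between O8 and the methylene carbon, and the methylene carbon links C9 to the further oxygen. Outside the ring, C9 bears N4 by a double bond, and N4 bears one hydrogen. In the step, C1-N4 forms and C1-O8 breaks, while C9-O8 rises to a double bond and C9-N4 drops to a single bond. At the saddle point, C1, N4, C9 and O8 form a ring of four atoms. The product has a new five-membered ring that holds N4 between C1 and C9, with its hydrogen on N4, and O8 now stands outside the ring as the carbonyl oxygen on C9. Electronic energies in the gas phase, barriers from the minimum at the reactant end of the path; both levels on geometries from B3LYP-D3(BJ)/def2-SVP. The barrier of this step: 57.5 kcal/mol at B3LYP/def2-SVP; 57.3 kcal/mol at B3LYP-D3(BJ)/def2-SVP; the move, -0.2 kcal/mol. Its class, 50 steps computed alike, has a median of -0.5 kcal/mol for that change, with eight of ten from -1.0 kcal/mol to -0.1 kcal/mol: this step lies inside that span. The class's median move is small, -0.5 kcal/mol, so it is the allowance that counts; what carries over to a next step computed alike is the barrier at B3LYP/def2-SVP plus the class's median, with an allowance of 0.5 kcal/mol, as an estimate of the barrier at B3LYP-D3(BJ)/def2-SVP: eight of ten or more of the counted steps lay inside. If nothing is added, this step's barrier at B3LYP/def2-SVP is 0.2 kcal/mol off the one at B3LYP-D3(BJ)/def2-SVP; adding the median gives 57.0 kcal/mol and leaves 0.3 kcal/mol: within the allowance; for this one step adding the median widens the miss. This step is itself among the 50 steps counted.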